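Question: how does the four-membered ring of `O=C1CN2C[C@@H]12` open to `[CH+]=C([O-])[C@@H]1CN1`, where along the path does the transition state lie, and how high is the barrier?

Start from the drawing, `C1[C@H]2[C:5](=[O:8])[CH2:3][N:9]12>>C1[C@@H]([C:5]([O-:8])=[CH+:3])[NH:9]1`. The reactant is bicyclic. A three-membered ring that holds the nitrogen shares one edge with a four-membered ring that holds the carbonyl group. C3 is a methylene carbon. It sits between the carbonyl carbon C5 and the ring nitrogen N9, and it carries H3. O8 is the carbonyl oxygen on C5. N9 has three carbon neighbours and no hydrogen.

In the product the three-membered ring is still there, and the four-membered ring is gone. C3-N9 breaks. C3-H3 breaks. N9-H3 forms, so the hydrogen has moved from the carbon to its neighbour, the nitrogen. As drawn, O8-C5 drops to a single bond and C5-C3 rises to a double bond. C3 is left with one hydrogen and a formal positive charge, and O8 carries a formal negative charge. At the transition state C3, H3 and N9 form a three-membered ring, and the changes at C5 and O8 lie outside it.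

What would one expect from the structures alone? The forecaster reasoned that the charge-separated product should lie very high above the closed ring. It reasoned that the transition state should therefore be late. The forecaster thought that the hydrogen must leave a carbon that binds it strongly, so it expected C3-H3 to change before N9-H3. The forecaster pictured ring cleavage and hydrogen departure as coupled, with a single saddle and no intermediate, so the path should run in one stage. The forecaster judged a hydrogen shift from carbon to nitrogen across a breaking bond to be among the costliest elementary steps, and it expected a barrier to suit.

Now follow the path itself. Two conventions are needed: bond orders are Wiberg bond orders in the IAO basis, and unless something else is named, an energy here is an electronic energy at B3LYP-D3(BJ)/def2-SVP in the gas phase, and a barrier is counted from the minimum at the reactant end of the path.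

On the reactant side of the saddle, look at the triangle of C3, H3 and N9: 23% into the stretch of the path in which the bonds change, the electronic energy at B3LYP-D3(BJ)/def2-SVP in the gas phase stands at 69.2 kcal/mol above the minimum at the reactant end of the path; N9-H3 is 1.49 Å long (bond order 0.18), C3-H3 is 1.15 Å long (0.74), C3-N9 is 2.15 Å long (0.70).

Where does the transition state come? In the calculation, the transition state comes at 35% of the stretch of the path in which the bonds change. On its position: the blind forecast that the transition state would be late does not hold: judged by how far the bond changes have come, the transition state is central.

The next thing to ask is where each of the three bonds reaches its midpoint. The computed path shows that C3-H3 is half changed at 33% of the stretch of the path in which the bonds change, and N9-H3 is half changed at 34% of that stretch. For the ring bond, C3-N9 is half changed at 36% of that stretch. Turning to the sequence of the two bonds to hydrogen: the blind forecast that C3-H3 would change before N9-H3 along the path stays open: the calculation does not settle it. The forecast that the path would run in one stage holds: along the path the bonds change in one stage.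

At the product end of the stretch, look at the same three distances again, and at the energy that goes with them: 99% into the stretch of the path in which the bonds change, the electronic energy at B3LYP-D3(BJ)/def2-SVP in the gas phase stands at 69.3 kcal/mol above the minimum at the reactant end of the path; N9-H3 is 1.04 Å long (bond order 0.89), C3-H3 is 2.14 Å long (0.03), C3-N9 is 2.72 Å long (0.11).

What remains is the height of the saddle. The calculation finds a 74.4 kcal/mol barrier in electronic energy above the minimum at the reactant end of the path at B3LYP-D3(BJ)/def2-SVP in the gas phase. A single-point energy on the same geometry gives a 77.7 kcal/mol barrier in electronic energy above the minimum at the reactant end of the path at ωB97M-V/def2-TZVP//B3LYP-D3(BJ)/def2-SVP in the gas phase. As for that height, the blind forecast of 62.0 kcal/mol for the barrier in electronic energy above the minimum at the reactant end of the path at B3LYP-D3(BJ)/def2-SVP in the gas phase came out 12.4 kcal/mol too low.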